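The forecaster saw only the structures, the bonds that change, the level and the medium; it saw no number of the calculation. The step as drawn is `[CH:2]#[CH:6].c1ccc2c(c1)O[B:7]([Br:3])O2>>c1ccc2c(c1)O[B:7](/[CH:2]=[CH:6]\[Br:3])O2`. As drawn, from left to right, this step is a haloboration of an alkyne, boron and the halogen adding to one side over four centres. Partner A is `[CH:2]#[CH:6]`, which bears C2 and C6, and partner B is `[Br:3][B:7]1Oc2ccccc2O1`, which bears Br3 and B7. Partner A carries one hydrogen on each of its two carbons. Partner B has boron bonded to bromine and to two oxygens of a ring that is fused to a benzene ring. In the product B7 stands on C2 and Br3 stands on C6, so the C2-B7 bond forms, the C6-Br3 bond forms and the B7-Br3 bond breaks.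

The forecaster reasoned that the empty orbital on boron would drive the chemistry. It reasoned that the alkyne pi bond would act as the nucleophile and approach boron. The lone pairs of the two oxygens should temper the Lewis acidity of boron and should make the boron-bromine bond harder to loosen. With no substituent to stabilise positive charge at C6, partner A was expected to add further cost. The forecaster reasoned that the loss of entropy on association should add free energy on top of the electronic barrier. The forecaster judged that these costs would together set the height of the barrier. The forecaster pictured a four-centre transition state that would be roughly balanced. B7-Br3 was thought to stretch from its resting length with bromine bridging toward C6. The forecaster expected C2-B7 to stay longer at that point than in the product. The forecaster reasoned that bond breaking and bond forming would be comparably complete, and it concluded that the transition state would be central.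

The calculation locates a saddle point with a single imaginary frequency of 329i cm-1. Along the path the bonds change in one stage. The optimised structure has a C2-B7 distance of 1.72 Å at the transition state, and the forecast of 1.85 Å for C2-B7 was 0.13 Å too long, which counts as a hit. For comparison, the path ends with a C2-B7 distance of 1.54 Å at the product end of the path. On the bromine side the path opens with a B7-Br3 distance of 1.90 Å at the reactant end of the path. Next comes a B7-Br3 distance of 2.11 Å at the transition state, and the forecast of 2.35 Å for B7-Br3 was 0.24 Å too long. The third distance is a C6-Br3 distance of 2.58 Å, set against a C6-Br3 distance of 1.89 Å at the product end of the path.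

By bond order is meant the Wiberg bond order in the IAO basis, by charge the IAO charge, at B3LYP-D3(BJ)/def2-SVP. The changing bonds show a C2-B7 bond order of 0.63 at the transition state, a B7-Br3 bond order of 0.78 and a C6-Br3 bond order of 0.32. Beside them stands a C2-C6 bond order of 2.25. On the same scale, C2-B7 has made 61% of its change in bond order, and B7-Br3 has made 34% of its change in bond order. C6-Br3 has made 30% of its change in bond order. The three forming and breaking bonds have made 42% of their change in bond order on average. The blind forecast that the transition state would be central holds: the saddle point is central. Of the stretching of the three forming and breaking bonds in the imaginary mode, C6-Br3 makes up 59%, and of the stretching of the three forming and breaking bonds in the imaginary mode, C2-B7 makes up 26%.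

The energy side of the step comes next. Barriers are counted from the separated molecules; unless something else is named they are given in free energy (harmonic, 1 atm), in the gas phase, at ωB97X-D/def2-TZVP//B3LYP-D3(BJ)/def2-SVP. The step as a whole comes with a reaction energy of -13.0 kcal/mol in free energy (harmonic, 1 atm) between the separate, relaxed molecules of the two sides at ωB97X-D/def2-TZVP//B3LYP-D3(BJ)/def2-SVP in the gas phase. The electronic distortion energy of partner B at B3LYP-D3(BJ)/def2-SVP in the gas phase, 27.5 kcal/mol, is larger than that of partner A, 15.3 kcal/mol. The 15.3 kcal/mol of electronic energy to distort partner A, the 27.5 kcal/mol of electronic energy to distort partner B and the electronic interaction energy of -19.4 kcal/mol between them add up to the barrier of 23.4 kcal/mol in electronic energy above the separated molecules at B3LYP-D3(BJ)/def2-SVP in the gas phase. Keeping the structures of the saddle point and of the minima on both sides as B3LYP-D3(BJ)/def2-SVP gave them, the barrier in free energy (harmonic, 1 atm) above the separated molecules in the gas phase is 33.1 kcal/mol at B3LYP-D3(BJ)/def2-SVP, 37.0 kcal/mol at B3LYP/6-31G(d), 41.4 kcal/mol at M06-2X/def2-TZVP, 37.2 kcal/mol at ωB97X-D/def2-SVP and 40.3 kcal/mol at ωB97X-D/def2-TZVP. The blind forecast of 27.0 kcal/mol for the barrier in free energy (harmonic, 1 atm) above the separated molecules at ωB97X-D/def2-TZVP//B3LYP-D3(BJ)/def2-SVP in the gas phase was 13.3 kcal/mol too low.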